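How high is the barrier of this step, and how far does that number differ from one level of theory to another?

Start with the bonds in `CCC/[C:6](C)=[S+:1]/[O-:9].COC[C:3]#[CH:5]>>CCC[C@@:6]1(C)[S:1][O:9][CH:5]=[C:3]1COC`: C6-C3 and O9-C5 have to be made, and none of the bonds drawn on the left is lost entirely. C6-S1 drops to a single bond. C3-C5 is a triple bond on the left and a double bond on the right. The step drawn here, read from left to right, is a 1,3-dipolar cycloaddition of a sulfine (a thiocarbonyl oxide) to an alkyne. This sulfine has two forms, and this step starts from the one with the larger group on carbon across from the oxygen; its barrier and reaction energy count from that form alone.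

At the saddle point the reacting atoms form a ring of five atoms. That saddle point and the minima on both sides were optimised at B3LYP-D3(BJ)/def2-SVP, in the gas phase. Every other level below is a single point on those geometries. Two questions are open. How high is the barrier where the geometries were found? And what does each other level give, for the barrier and for the reaction energy?

For the energies that come now, what follows is electronic energy at B3LYP-D3(BJ)/def2-SVP in the gas phase, with each barrier counted from the separated molecules, wherever nothing else is named. The calculation gives the step a barrier that comes to 15.1 kcal/mol above the separated molecules, in electronic energy at B3LYP-D3(BJ)/def2-SVP in the gas phase. Between the two sides stands a reaction energy of -61.3 kcal/mol between the separate, relaxed molecules of the two sides, in electronic energy at B3LYP-D3(BJ)/def2-SVP in the gas phase.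

The next level to take is B3LYP/def2-SVP, which leaves out the dispersion term. There the step has a barrier that comes to 23.3 kcal/mol above the separated molecules, in electronic energy at B3LYP/def2-SVP//B3LYP-D3(BJ)/def2-SVP in the gas phase. For the two sides this level brings a reaction energy of -52.6 kcal/mol between the separate, relaxed molecules of the two sides, in electronic energy at B3LYP/def2-SVP//B3LYP-D3(BJ)/def2-SVP in the gas phase. At B3LYP-D3(BJ)/def2-SVP, in electronic energy, the D3(BJ) dispersion term lowers the barrier, counted from the separated molecules, by 8.2 kcal/mol.

Now the dispersion term stays and the basis set changes. One single point gives the step a barrier that comes to 14.4 kcal/mol above the separated molecules, in electronic energy at B3LYP-D3(BJ)/6-31G(d)//B3LYP-D3(BJ)/def2-SVP in the gas phase. Its counterpart for the two sides is a reaction energy of -60.2 kcal/mol between the separate, relaxed molecules of the two sides, in electronic energy at B3LYP-D3(BJ)/6-31G(d)//B3LYP-D3(BJ)/def2-SVP in the gas phase. Set against B3LYP-D3(BJ)/def2-SVP, B3LYP-D3(BJ)/6-31G(d)//B3LYP-D3(BJ)/def2-SVP moves the barrier, counted from the separated molecules, by 0.7 kcal/mol: the two values count as about the same; both barriers are in electronic energy in the gas phase.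

Another basis set comes next. Here the step has a barrier that comes to 23.0 kcal/mol above the separated molecules, in electronic energy at B3LYP-D3(BJ)/def2-TZVP//B3LYP-D3(BJ)/def2-SVP in the gas phase. The two sides stand at a reaction energy of -42.0 kcal/mol between the separate, relaxed molecules of the two sides, in electronic energy at B3LYP-D3(BJ)/def2-TZVP//B3LYP-D3(BJ)/def2-SVP in the gas phase. Set against B3LYP-D3(BJ)/def2-SVP, B3LYP-D3(BJ)/def2-TZVP//B3LYP-D3(BJ)/def2-SVP raises the barrier, counted from the separated molecules, by 7.9 kcal/mol; both barriers are in electronic energy in the gas phase.

The last level differs from the geometry's own in both functional and basis set. The step now has a barrier that comes to 24.9 kcal/mol above the separated molecules, in electronic energy at ωB97M-V/def2-TZVP//B3LYP-D3(BJ)/def2-SVP in the gas phase. For the two sides there is a reaction energy of -48.9 kcal/mol between the separate, relaxed molecules of the two sides, in electronic energy at ωB97M-V/def2-TZVP//B3LYP-D3(BJ)/def2-SVP in the gas phase. Set against B3LYP-D3(BJ)/def2-SVP, ωB97M-V/def2-TZVP//B3LYP-D3(BJ)/def2-SVP raises the barrier, counted from the separated molecules, by 9.8 kcal/mol; both barriers are in electronic energy in the gas phase.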